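Let us start with what the drawing shows. The diene `CO/[CH:7]=[CH:8]/[CH:6]=[CH2:2]` carries a methoxy group on C7, and its other end, C2, is a plain methylene. The chain runs C7, C8, C6, C2. The second molecule, `O=C/[CH:5]=[CH:3]/C(F)(F)F`, has its alkene between C5 and C3. C5 bears the aldehyde group and C3 bears the trifluoromethyl group. So each alkene carbon has its own substituent, and only one end of the diene has one.

Now the product, `CO[C@@H:7]1[CH:8]=[CH:6][CH2:2][C@H:3](C(F)(F)F)[C@H:5]1C=O`. Two bonds form: C2-C3 is a new bond, and C7-C5 is a new bond. C2-C6 drops to a single bond, C8-C7 drops to a single bond, and C3-C5 drops to a single bond. C6-C8 rises to a double bond. The methoxy carbon ends up next to the aldehyde carbon, and the methylene end next to the trifluoromethyl carbon, in a cyclohexene.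

At the saddle point the reacting atoms form a ring of six, the diene is s-cis, and the approach is exo. This saddle point, and the minima on both sides of it, were optimised at B3LYP-D3(BJ)/def2-SVP in the gas phase. Every other level we discuss is a single point on those same structures.

What remains open? How high is the barrier, and how much does the answer depend on the level that we write beside it? What does each of the other three levels do to the number? We need a convention before any energy goes on the board: energies are given in electronic energy at B3LYP-D3(BJ)/def2-SVP in the gas phase, unless something else is named, and a barrier is counted from the separated molecules.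

We take the shifts before the barriers, starting with the level whose name is closest to the geometry's own. For that one, set against B3LYP-D3(BJ)/def2-SVP, B3LYP/def2-SVP//B3LYP-D3(BJ)/def2-SVP raises the barrier, counted from the separated molecules, by 10.3 kcal/mol, both in electronic energy in the gas phase. Next we keep the basis set of the geometry and turn to the other family of names, where set against B3LYP-D3(BJ)/def2-SVP, ωB97X-D/def2-SVP//B3LYP-D3(BJ)/def2-SVP raises the barrier, counted from the separated molecules, by 3.8 kcal/mol, both in electronic energy in the gas phase. Then we stay in that family and take its second basis set, and here set against B3LYP-D3(BJ)/def2-SVP, ωB97X-D/def2-TZVP//B3LYP-D3(BJ)/def2-SVP raises the barrier, counted from the separated molecules, by 8.9 kcal/mol, both in electronic energy in the gas phase.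

With the shifts written down, we can put the barriers themselves beside them, in the same order of levels: the barrier in electronic energy above the separated molecules in the gas phase, always with the saddle point and the minima on both sides as optimised at B3LYP-D3(BJ)/def2-SVP, comes to 3.7 kcal/mol at B3LYP-D3(BJ)/def2-SVP, 14.0 kcal/mol at B3LYP/def2-SVP, 7.5 kcal/mol at ωB97X-D/def2-SVP and 12.6 kcal/mol at ωB97X-D/def2-TZVP.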